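In `C1COC([C:1]2=[CH:9][C@H:7]3O[C@@H:8]2[CH:5]=[CH:2]3)O1>>[CH:2]#[CH:5].C1COC([c:1]2[cH:8]o[cH:7][cH:9]2)O1`, one substituent sits on the reacting atoms: a dioxolane ring, joined through its acetal carbon to C1, while the neighbouring C9 bears a hydrogen. As drawn, from left to right, this step is a retro-Diels-Alder loss of an alkyne from a 7-oxanorbornadiene to a furan.

The reactant `[CH:2]1=[CH:5][C@H:8]2O[C@@H:7]1[CH:9]=[C:1]2C1OCCO1` is bicyclic. Its bridgehead carbons, C7 and C8, each bear one hydrogen and are linked through the bridging oxygen. Two further bridges of two carbons join them. The substituted bridge runs from C8 through C1 and C9 to C7, with a double bond between C1 and C9. The other runs from C8 through C5 and C2 to C7, with a double bond between C5 and C2; each of these two atoms bears one hydrogen, and this bridge carries no substituent. The six carbons of the bicycle form a six-membered ring, and each two-carbon bridge forms a five-membered ring with the bridgeheads and the oxygen.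

No bond of the dioxolane ring changes, and the two carbon-oxygen bonds of the bridge stand on both sides of the reaction. Two bonds break, C8-C5 and C7-C2, and these are the bonds that tie the unsubstituted bridge to the bridgeheads. C2-C5 rises to a triple bond. C8-C1 rises to a double bond, and C9-C7 rises to a double bond. C1-C9 drops to a single bond.

The products are the furan `[cH:7]1[cH:9][c:1](C2OCCO2)[cH:8]o1`, with the dioxolane ring on C1 and with C7 and C8 as the two carbons bonded to the ring oxygen, each bearing a hydrogen, and the alkyne `[CH:2]#[CH:5]`, in which C2 and C5 bear one hydrogen each.

The geometries come from B3LYP-D3(BJ)/def2-SVP; the barriers, electronic energies in the gas phase, count from the reactant at its lowest located minimum. From B3LYP-D3(BJ)/def2-SVP to B3LYP-D3(BJ)/def2-TZVP this step's barrier goes from 36.6 kcal/mol to 35.3 kcal/mol: by -1.3 kcal/mol. Of its class 153 steps are computed alike: for them that move has a median of -1.6 kcal/mol, and eight of ten lie between -2.4 kcal/mol and -1.2 kcal/mol: this step lies inside that span. What to allow for on a next step of this class computed alike: 0.8 kcal/mol around the barrier at B3LYP-D3(BJ)/def2-SVP with the class's median added, as in eight of ten or more of these steps. For this step the sum is 35.0 kcal/mol and the barrier at B3LYP-D3(BJ)/def2-TZVP 35.3 kcal/mol: 0.3 kcal/mol apart, within the allowance.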